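The methylthio member: `C[N+:9](=[CH2:4])[N-:5]C(=O)c1ccccc1.CS[C:8]#[CH:1]>>CS[C:8]1=[CH:1][CH2:4][N:9](C)[N:5]1C(=O)c1ccccc1`

The methyl member: `C[N+:9](=[CH2:4])[N-:5]C(=O)c1ccccc1.C[C:8]#[CH:1]>>C[N:9]1[CH2:4][CH:1]=[C:8](C)[N:5]1C(=O)c1ccccc1`

The pair shown is made of two reactions of a single class: each time, from left to right as drawn, a 1,3-dipolar cycloaddition of an azomethine imine to an alkyne.

Same in both: the left-hand side holds the azomethine imine `C[N+:9](=[CH2:4])[N-:5]C(=O)c1ccccc1`, one and the same molecule in the two reactions. In it N9 carries a methyl group and a positive formal charge and is double-bonded to the methylene carbon C4; N5, bonded to N9, carries a negative formal charge and bears the benzoyl group. Its partner on the left is a terminal alkyne, `CS[C:8]#[CH:1]` in the methylthio member and `C[C:8]#[CH:1]` in the methyl member, with C1 as the end carrying hydrogen and C8 as the other alkyne carbon. The right-hand side of each reaction is a single molecule: `CS[C:8]1=[CH:1][CH2:4][N:9](C)[N:5]1C(=O)c1ccccc1` for the methylthio member, `C[N:9]1[CH2:4][CH:1]=[C:8](C)[N:5]1C(=O)c1ccccc1` for the methyl member. Each contains a five-membered ring. Its ring atoms, in order, are C8, C1, C4, N9 and N5, with N5 bonded back to C8. Two new bonds stand on the right: C4-C1 and N5-C8. C4-N9 is double on the left and single on the right, C1-C8 is triple on the left and double on the right, and the formal charges on N9 and N5 are gone. The one changed group is the one on C8: methylthio, bonded through sulfur, in the methylthio member, and methyl in the methyl member. On both sides it sits directly on C8, an atom whose bonds change: an alkyne carbon on the left, a ring carbon bonded to N5 on the right.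

Both reaction energies are defined alike: the difference between the separate, relaxed molecules of the two sides, with the left-hand side subtracted; gas phase and electronic energy are common to the four reaction energies; the structures of reactants and products were optimised once, at B3LYP-D3(BJ)/def2-SVP, and both levels use them; reaction energies are ranked with their signs, the more negative being the lower, and not ranked at 1.0 kcal/mol or less apart.

At B3LYP-D3(BJ)/def2-SVP, -59.2 kcal/mol is computed as the reaction energy of the methylthio member, -60.0 kcal/mol as that of the methyl member: too close to call, the difference being 0.8 kcal/mol.

For the reaction energy at B3LYP-D3(BJ)/def2-TZVP the calculation returns -50.5 kcal/mol for the methylthio member and -52.0 kcal/mol for the methyl member: the methyl member is lower in reaction energy by 1.5 kcal/mol.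

Run the methyl member's reaction forwards and the methylthio member's backwards, on paper: the energy of that exchange is the methyl member's reaction energy less the methylthio member's.

The step from B3LYP-D3(BJ)/def2-SVP to B3LYP-D3(BJ)/def2-TZVP changes the reaction energy of the methylthio member by +8.7 kcal/mol and that of the methyl member by +8.0 kcal/mol; that takes the difference from -0.8 kcal/mol to -1.5 kcal/mol: a change of 0.7 kcal/mol.

The count for this class covers 263 pairs built from 257 reactions: a reaction energy shifts by 9.1 kcal/mol in the median, a difference by 0.4 kcal/mol (sizes only); eight in ten differences change by 0.8 kcal/mol at most; ranking is possible at B3LYP-D3(BJ)/def2-SVP for 197 pairs: at B3LYP-D3(BJ)/def2-TZVP the ranking comes out the same in 189, opposite in none, too close to call in 8; this pair was itself counted for the class.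

Looking ahead to the next pair of this class, no correction is applied: the difference at B3LYP-D3(BJ)/def2-SVP is taken over at B3LYP-D3(BJ)/def2-TZVP, and eight times out of ten that misses by 0.8 kcal/mol or less; of the 197 ranked pairs the ranking survives in 189; single reaction energies are shifted at least twice as much, 9.1 kcal/mol against 0.4 kcal/mol in the median; the accuracy of either level is not what these counts test.

The rule, applied to this pair, misses by 0.7 kcal/mol, within the 0.8 kcal/mol allowed; no ranking can be given at B3LYP-D3(BJ)/def2-SVP; at B3LYP-D3(BJ)/def2-TZVP the methyl member is the lower.

How often such an estimate holds was counted on some computed cases of the class; for further cases it may hold less often.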